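Question: for the step `Fc1c(F)c(F)c([C@@H:1]([F:7])[CH2:4][SiH3:8])c(F)c1F>>Fc1c(F)c(F)c([CH:1]=[CH2:4])c(F)c1F.[F:7][SiH3:8]`, which bonds change, what stands on each side, and where does the step lie in its class?

Answer: Si8-F7 has to be made, and Si8-C4 and C1-F7 have to be broken. As drawn, from left to right, this step is a four-centre beta-elimination of a 2-substituted ethylsilane.

The left side is one molecule, `Fc1c(F)c(F)c([C@@H:1]([F:7])[CH2:4][SiH3:8])c(F)c1F`. Its benzene ring carries five fluorine atoms, and the sixth ring carbon is bonded to C1. C1 is a stereocentre as drawn: its four partners are that ring carbon, F7, one hydrogen and C4. C4 is a methylene carbon that links C1 to Si8, and Si8 bears three hydrogens. The four reacting atoms make an open chain as drawn, running from F7 through C1 and C4 to Si8, and the new bond joins the two ends of that chain.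

The right side is two separate molecules. The first, `[CH2:4]=[CH:1]c1c(F)c(F)c(F)c(F)c1F`, is an alkene: C4-C1 rises to a double bond. In this molecule C1 bears the ring and one hydrogen, C4 is a methylene end, and the stereocentre at C1 is gone. The second, `[F:7][SiH3:8]`, is a small molecule of five atoms, with Si8 bonded to F7 and to three hydrogens. F7 passes from C1 to Si8, and the silicon atom leaves C4.

One set of geometries, optimised at B3LYP-D3(BJ)/def2-SVP, serves both levels; the energies are electronic, in the gas phase; each reaction energy is taken between the separate, relaxed molecules of the two sides. At B3LYP/def2-SVP this step's reaction energy is -16.3 kcal/mol; at B3LYP-D3(BJ)/def2-SVP it is -10.6 kcal/mol: the reaction energy shifts by +5.7 kcal/mol. Over 158 counted steps of this class, the same change of level shifts the reaction energy by +5.8 kcal/mol in the median, by +4.3 kcal/mol to +7.7 kcal/mol in eight of ten; this step, one of those counted, lies inside that span. Given a further step of the class, the class's rule gives that step's reaction energy at B3LYP-D3(BJ)/def2-SVP as the one at B3LYP/def2-SVP plus 5.8 kcal/mol, with a margin of 1.9 kcal/mol (how far that span reaches from its median); that margin is on the change of level alone. For this step the rule yields -16.3 kcal/mol plus 5.8 kcal/mol, that is -10.5 kcal/mol; the value computed at B3LYP-D3(BJ)/def2-SVP is -10.6 kcal/mol; the difference, 0.1 kcal/mol, is inside the margin.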